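I start from the drawing: `CC(C)/[CH:7]=[S+:8]/[O-:5].COC(=O)C[C:1]#[C:3]C>>COC(=O)C[C:1]1=[C:3](C)[C@H:7](C(C)C)[S:8][O:5]1`. On the left, C7 carries one hydrogen and an isopropyl group. C7 is doubly bonded to S8, and S8 holds O5. S8 carries the formal positive charge and O5 the formal negative charge. The other partner has a triple bond between C1 and C3. C3 carries a methyl group. C1 carries a methylene group, and that methylene leads on to a methyl ester group. The two ends of the triple bond bear different groups. I note that and move on.

Now the bonds. Two bonds form: C7-C3 and O5-C1. C7-S8 drops to a single bond. C3-C1 is triple on the left and double on the right. The formal charges are gone on the right. The product holds a ring of five atoms. The methyl-bearing carbon ends up bonded to C7, and the methylene-bearing carbon ends up bonded to O5. The isopropyl group stays on C7 throughout. The step drawn here, read from left to right, is a 1,3-dipolar cycloaddition of a sulfine (a thiocarbonyl oxide) to an alkyne.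

I need my terms fixed before any number. Unless something else is named, an energy here is an electronic energy at B3LYP-D3(BJ)/def2-SVP in the gas phase, and a barrier is counted from the complex of the two partners. Also, the bond orders are of Wiberg's kind, in the IAO basis and the charges are IAO charges.

The atoms to watch are C7 and C3 on one side, O5 and C1 on the other. 1% into the stretch of the path in which the bonds change, the electronic energy at B3LYP-D3(BJ)/def2-SVP in the gas phase stands at 14.4 kcal/mol above the complex of the two partners; C7-C3 is 2.72 Å long (bond order 0.05), O5-C1 is 2.57 Å long (0.05).

Where does the transition state lie? The transition state comes at 39% of the stretch of the path in which the bonds change.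

How far have the bond changes come at that saddle point? Judged by how far the bond changes have come at the transition state, 29% on average (under 40% early, over 60% late), the transition state is early; the per cent of the stretch says where it lies on the way, which is another measure.

And how high does the transition state stand? The calculation gives a 21.6 kcal/mol barrier in electronic energy above the complex of the two partners at B3LYP-D3(BJ)/def2-SVP in the gas phase. Beside it stands a 28.0 kcal/mol barrier in electronic energy above the complex of the two partners at ωB97M-V/def2-TZVP//B3LYP-D3(BJ)/def2-SVP in the gas phase.

The path runs in one stage.

I turn again to C7-C3 and O5-C1. 51% into the stretch of the path in which the bonds change, the electronic energy at B3LYP-D3(BJ)/def2-SVP in the gas phase stands at 19.2 kcal/mol above the complex of the two partners; C7-C3 is 2.10 Å long (bond order 0.52), O5-C1 is 2.05 Å long (0.43). At 51% of that stretch the path is not yet at its end: the energy there lies 73.0 kcal/mol above the minimum at the product end of the path. The step as a whole has a reaction energy of -53.8 kcal/mol in electronic energy between the minima at the two ends of the path at B3LYP-D3(BJ)/def2-SVP in the gas phase. A basis as small as def2-SVP describes oxidised sulfur poorly. On the same geometries the more reliable ωB97M-V/def2-TZVP gives this step a reaction energy of -45.6 kcal/mol.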